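Study note, one swap on the alkene. The dipole is `O=C1CC[N+:9](=[CH2:2])[N-:8]1`: a five-membered ring with a methylene end, C2, on the formally cationic N9, and the formally anionic N8 bonded to the ring's carbonyl carbon. This part stays the same in both reactions. The alkene partner is `C[CH:7]=[CH2:3]` in the methyl member and `O=[N+]([O-])[CH:7]=[CH2:3]` in the nitro member. C3 is an unsubstituted methylene end in both. C7 carries the group that varies, methyl or nitro, and C7 is itself an atom that gains a bond. Drawn out, the methyl reaction is `O=C1CC[N+:9](=[CH2:2])[N-:8]1.C[CH:7]=[CH2:3]>>C[C@@H:7]1[N:8]2C(=O)CC[N:9]2[CH2:2][CH2:3]1`. Two bonds form, C2-C3 and N8-C7, and the nitro reaction is the same drawing with the other group on C7.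

What does trading methyl for nitro on C7 do to the barrier? What happens at the transition state to the bond forming at C7, and what to C2-C3 at the other end of the alkene? How evenly do the two bonds change, and where does the step end?

Here the level is ωB97M-V/def2-TZVP//B3LYP-D3(BJ)/def2-SVP in the gas phase, energies are told in electronic energy and a barrier is measured from the separated molecules, save where something else is named. The members are compared by their exo transition states, and the endo ones are left out. In the calculation, going from the methyl member to the nitro member lowers the barrier in electronic energy above the separated molecules at ωB97M-V/def2-TZVP//B3LYP-D3(BJ)/def2-SVP in the gas phase by 2.7 kcal/mol, from 8.3 kcal/mol to 5.6 kcal/mol.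

Now the two transition states. The bond orders are of Wiberg's kind, in the IAO basis, at B3LYP-D3(BJ)/def2-SVP. The methyl member shows C2-C3 at 2.17 Å and N8-C7 at 2.32 Å at the transition state of the methyl member, and the nitro member shows C2-C3 at 2.09 Å and N8-C7 at 2.33 Å at the transition state of the nitro member. Start with N8-C7, the bond at the carbon that carries the group: the two members are about the same in the N8-C7 distance and the mean share of their change in bond order that the two forming bonds have made, all at the transition state. Now C2-C3, the bond at the unsubstituted end: C2-C3 at the transition state of the methyl member, 2.17 Å, is longer than that bond at the transition state of the nitro member, 2.09 Å. Which of the two bonds has come further in the nitro member? At the transition state of the nitro member, N8-C7 is less advanced than C2-C3. And how even is the change across the two bonds? The synchronicity at the transition state of the nitro member, 0.70, is smaller than that at the transition state of the methyl member, 0.80. As for the position on the path, the transition state is early in both members.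

The step ends at `C[C@H]1CCN2CCC(=O)N12` for methyl and `O=C1CCN2CC[C@@H]([N+](=O)[O-])N12` for nitro. Computed, the reaction energy in electronic energy between the separate, relaxed molecules of the two sides at ωB97M-V/def2-TZVP//B3LYP-D3(BJ)/def2-SVP in the gas phase for the nitro member, -48.7 kcal/mol, is lower than that for the methyl member, -46.7 kcal/mol.

Does the barrier go along with the C2-C3 distance at the transition state in this pair?

In this pair the lower barrier in electronic energy above the separated molecules at ωB97M-V/def2-TZVP//B3LYP-D3(BJ)/def2-SVP in the gas phase goes with the shorter C2-C3 distance at the transition state.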